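`CC(C)[C:9](C)=[C:6]=O.CC(C)[CH:3]=[O:7]>>CC(C)[C@@:9]1(C)[C:6](=O)[O:7][C@@H:3]1C(C)C`

`CC(C)[C:9](C)=[C:6]=O.FC(F)(F)[CH:3]=[O:7]>>CC(C)[C@:9]1(C)[C:6](=O)[O:7][C@H:3]1C(F)(F)F`

Read from left to right, both reactions drawn here are of one class: each is a [2+2] cycloaddition of a ketene with a carbonyl compound to a beta-lactone.

The ketene is the same in both reactions: C9 carries a methyl group and an isopropyl group and is doubly bonded to C6, and C6 is in turn doubly bonded to its oxygen. The partner in both is an aldehyde, whose carbonyl carbon C3 bears one hydrogen and is doubly bonded to O7. The bond changes are shared as well. C9-C3 forms between the substituted ketene carbon and the aldehyde carbon, and C6-O7 forms between the central ketene carbon and the aldehyde oxygen. C9-C6 drops to a single bond, and C3-O7 drops to a single bond; no two atoms bonded in the reactants come apart. The one group that is changed is the substituent on C3: an isopropyl group in the isopropyl member, a trifluoromethyl group in the trifluoromethyl member. It sits directly on a reacting atom, C3, the atom that takes up the new bond to C9. Each product is a beta-lactone, with a ring of four atoms. In it, C9 is a quaternary carbon bearing the methyl and isopropyl groups, and C3 bears hydrogen and the varied group.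

For either member a barrier is the height above the separated molecules; no structure is optimised anew in the solvent model: the geometries are the gas-phase ones; the kind of energy and the level stay the same throughout: electronic energy, at B3LYP-D3(BJ)/def2-SVP; a gap is called only where it is larger than 1.0 kcal/mol. In the gas phase, the isopropyl member has a barrier of 21.4 kcal/mol and the trifluoromethyl member one of 16.3 kcal/mol; the gap is 5.1 kcal/mol, and the lower barrier is the trifluoromethyl member's. In a conductor-like polarizable continuum model of toluene one finds a barrier of 21.8 kcal/mol for the isopropyl member and of 15.4 kcal/mol for the trifluoromethyl member; the gap is 6.4 kcal/mol, and the lower barrier is the trifluoromethyl member's. From the gas phase to the conductor-like model of toluene the isopropyl member's barrier moves by +0.4 kcal/mol and the trifluoromethyl member's by -0.9 kcal/mol; the gap between the two, counted as the trifluoromethyl member's barrier less the isopropyl member's, changes from -5.1 kcal/mol to -6.4 kcal/mol, by 1.3 kcal/mol. For the 458 pairs counted in this class, which 356 reactions make up, the same change of medium moves a barrier by 0.5 kcal/mol in the median and a pair's gap by 0.3 kcal/mol, sizes without sign; eight of ten gaps move by 0.7 kcal/mol or less; 335 of the pairs have a gap that is called in the gas phase: in the conductor-like model of toluene the order is kept in 318 of these, turned round in none and too close to call in 17; the count takes in this pair too. Should a further pair of this class come up, the gap in the conductor-like model of toluene is usually found within 0.7 kcal/mol of the gap in the gas phase; against a gap's 0.3 kcal/mol, a barrier's own median move is 0.5 kcal/mol: more, but not twice as much; how true the continuum model is lies outside these numbers. This pair's own move of the gap, 1.3 kcal/mol, lies beyond the 0.7 kcal/mol that covers eight cases of ten; the pair's order holds: the trifluoromethyl member has the lower barrier in the gas phase and in the conductor-like model of toluene.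

How often such an estimate holds was counted on some computed cases of the class; for further cases it may hold less often.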